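Which groups sit on or next to the reacting atoms of `Brc1ccc(/[C:2]([CH3:8])=[CH:4]/[CH:9]=[O:3])cc1>>Brc1ccc([C:2](=[CH2:8])/[CH:4]=[CH:9]\[OH:3])cc1`?

As drawn, from left to right, this step is a [1,5] sigmatropic shift of hydrogen from a methyl group, cis to the carbonyl group, to the oxygen of an enone or enal, giving a dienol.

What stands at each of these atoms on the left? C8 is that methyl carbon, and it holds H8 and two other hydrogens. Its neighbour C2 carries a bromophenyl ring, with the bromine para to C2, and is double-bonded to C4. C4 bears one hydrogen and is joined to C9, the aldehyde carbon, which bears one hydrogen and a double bond to O3. The molecule on the left is the enal, and its reacting atoms read along one chain: C8, C2, C4, C9, O3.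

Which bonds are new on the right, and which are gone? H8-O3 is the new bond and H8-C8 is lost: H8 passes from C8 to O3.

What is the molecule on the right? It is the dienol, an isomer of the enal. C8-C2 rises to a double bond, which makes C8 a methylene end. C2-C4 drops to a single bond. C4-C9 rises to a double bond, and C9-O3 drops to a single bond. O3 and H8 now form a hydroxyl group on C9, with O3 cis to C2 across C4-C9.

Electronic energies in the gas phase are used throughout; reaction energies are differences between the reactant and the product, each at its lowest located minimum; the two levels differ in how the energy is computed, not in the structures: the geometries are those of B3LYP-D3(BJ)/def2-SVP.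

This step's reaction energy is 5.7 kcal/mol at M06-2X/def2-TZVP and 7.5 kcal/mol at ωB97M-V/def2-TZVP; the shift is +1.8 kcal/mol.

For this class (225 counted steps), the median shift is +1.8 kcal/mol and eight of ten fall between +1.5 kcal/mol and +2.3 kcal/mol; this step, one of those counted, lies inside that span.

On a further step of the class, add 1.8 kcal/mol to its reaction energy at M06-2X/def2-TZVP to estimate the one at ωB97M-V/def2-TZVP, with a margin of 0.5 kcal/mol, that span's farthest reach from its median; the margin tells how well the one level can stand in for the other in this class, not how accurate either is.

On this step 5.7 kcal/mol plus 1.8 kcal/mol gives 7.5 kcal/mol, which is the value computed at ωB97M-V/def2-TZVP to the tenth; if the 1.8 kcal/mol is left out, the gap comes to 1.8 kcal/mol.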